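Student: In `O=[N+]([O-])/[CH:9]=[CH:2]/[CH2:3][SiH3:8]>>O=[N+]([O-])[C@H:9]([CH:2]=[CH2:3])[SiH3:8]`, how does the silyl group get from one carbon to the other, and what does the path look like on the way?

Tutor: Let us begin with the bonds that have to be made and broken. Si8-C9 forms and Si8-C3 breaks. The drawing also moves the double bond: C2-C9 drops to a single bond and C3-C2 rises to a double bond.

Now read each side slowly. The reactant `O=[N+]([O-])/[CH:9]=[CH:2]/[CH2:3][SiH3:8]` carries the nitro group on C9. C9 is double-bonded to C2, C2 is joined to C3, and C3 holds the silyl group through Si8. On the other side, `O=[N+]([O-])[C@H:9]([CH:2]=[CH2:3])[SiH3:8]` has Si8 and the nitro group on the same carbon, C9, and C3 has become a methylene end. C3 and C9 are linked through C2 alone, so silicon moves from one end of a three-carbon chain to the other. The nitro group stays bonded to C9 on both sides of the arrow. No hydrogen moves: C9 and C2 hold one each on both sides, C3 holds two and Si8 holds three.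

As drawn, from left to right, this step is a 1,3-silyl shift of an allylsilane.

The path between these two drawings is what the calculation supplies. One convention for all of it: the level is B3LYP-D3(BJ)/def2-SVP in the gas phase and the energies are given in electronic energy, unless something else is named; a barrier is counted from the minimum at the reactant end of the path. Bond orders are Wiberg bond orders in the IAO basis and charges are IAO charges.

Let us walk along that path, keeping an eye on Si8 and its distances to C9 and C3. 1% into the stretch of the path in which the bonds change, the electronic energy at B3LYP-D3(BJ)/def2-SVP in the gas phase stands at 16.5 kcal/mol above the minimum at the reactant end of the path; Si8-C9 is 2.91 Å long (bond order 0.04), Si8-C3 is 1.96 Å long (0.80).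

Where does the transition state lie? The transition state lies at 56% of the stretch of the path in which the bonds change.

How high does that saddle point stand? The calculation finds a barrier of 44.5 kcal/mol in electronic energy above the minimum at the reactant end of the path at B3LYP-D3(BJ)/def2-SVP in the gas phase. Beside it stands a barrier of 43.5 kcal/mol in electronic energy above the minimum at the reactant end of the path at ωB97M-V/def2-TZVP//B3LYP-D3(BJ)/def2-SVP in the gas phase.

Do Si8-C9 and Si8-C3 change together or one after the other? Along the path Si8-C9 lags behind Si8-C3. Along the path the bonds change in one stage. In figures, Si8-C3 reaches half of its change at 39% of the stretch of the path in which the bonds change, and Si8-C9 reaches half of its change at 70% of that stretch.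

Which of the two bonds has come further at the transition state? At the transition state, Si8-C3 is further along than Si8-C9.

And how far have the bond changes come there? Judged by how far the bond changes have come at the transition state, 51% on average (under 40% early, over 60% late), the transition state is central; the per cent of the stretch says where it lies on the way, which is another measure.

Look at Si8 once more, and at its distances to C9 and C3. 76% into the stretch of the path in which the bonds change, the electronic energy at B3LYP-D3(BJ)/def2-SVP in the gas phase stands at 37.3 kcal/mol above the minimum at the reactant end of the path; Si8-C9 is 2.14 Å long (bond order 0.53), Si8-C3 is 2.60 Å long (0.07). The point at 76% of that stretch is not the path's end: its energy stands 33.1 kcal/mol above the minimum at the product end of the path. The step as a whole carries a reaction energy of 4.2 kcal/mol in electronic energy between the minima at the two ends of the path at B3LYP-D3(BJ)/def2-SVP in the gas phase.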